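Start with what the drawing settles, in `C[CH2:7][OH:4].Fc1ccc(C[CH:8]=[O:6])cc1>>C[CH:7]=[O:4].Fc1ccc(C[CH2:8][OH:6])cc1`. On the left, C7 bears a methyl group, the oxygen O4 with H4 on it, and H7. C8 bears the carbonyl oxygen O6 and a methylene group, and that methylene group leads to a fluorinated benzene ring. What has to change? H7-C7 breaks and O4-H4 breaks, while H7-C8 forms and H4-O6 forms. C7-O4 rises to a double bond and C8-O6 drops to a single bond.

The step drawn here, read from left to right, is an uncatalysed transfer of two hydrogens from an alcohol to a carbonyl group.

What should that cost? The forecaster reasoned that the carbonyl group had no metal or acid to polarize it. It reasoned that the carbon-hydrogen bond on C7 was strong and only weakly polarized. It expected C8 to rehybridize in concert, and it expected the charge separation along the path of H7 to be poorly stabilized. The forecaster reasoned from these points to a figure for the barrier.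

For the reaction energy, the forecaster reasoned that an aldehyde and a primary alcohol were traded for another aldehyde and primary alcohol. It expected the methyl group on C7 to stabilize the forming carbonyl group somewhat better than the benzyl group on C8 stabilized the old one. It also expected the aryl ring to make the carbonyl group at C8 a bit less stable. Both effects should point mildly toward the products.

What has to be fixed before any number means something? The convention comes first. Unless something else is named, an energy here is an electronic energy at ωB97M-V/def2-TZVP on geometries from B3LYP-D3(BJ)/def2-SVP in the gas phase and a barrier is counted from the separated molecules.

The first thing to know is the height of the saddle point, and the calculation finds a barrier that comes to 26.7 kcal/mol above the separated molecules, in electronic energy at ωB97M-V/def2-TZVP//B3LYP-D3(BJ)/def2-SVP in the gas phase. The blind forecast of 42.0 kcal/mol for the barrier in electronic energy above the separated molecules at ωB97M-V/def2-TZVP//B3LYP-D3(BJ)/def2-SVP in the gas phase came out 15.3 kcal/mol too high.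

Is a bare electronic energy the quantity to quote? Next in line stands a barrier that comes to 24.1 kcal/mol above the separated molecules, in electronic energy with zero-point energy at ωB97M-V/def2-TZVP//B3LYP-D3(BJ)/def2-SVP in the gas phase.

The enthalpy of activation is the difference in enthalpy between the transition state and the reactants. For this step the calculation has a barrier that comes to 23.2 kcal/mol above the separated molecules, in enthalpy at ωB97M-V/def2-TZVP//B3LYP-D3(BJ)/def2-SVP in the gas phase.

What of free energy? Here one meets a barrier that comes to 36.4 kcal/mol above the separated molecules, in free energy (harmonic, 1 atm) at ωB97M-V/def2-TZVP//B3LYP-D3(BJ)/def2-SVP in the gas phase. The treatment of the low modes is a choice as well, and it brings a barrier that comes to 37.1 kcal/mol above the separated molecules, in free energy (low modes after Grimme, 1 atm) at ωB97M-V/def2-TZVP//B3LYP-D3(BJ)/def2-SVP in the gas phase. The standard state is a further choice, with a barrier that comes to 34.5 kcal/mol above the separated molecules, in free energy (harmonic, 1 M) at ωB97M-V/def2-TZVP//B3LYP-D3(BJ)/def2-SVP in the gas phase and a barrier that comes to 35.2 kcal/mol above the separated molecules, in free energy (low modes after Grimme, 1 M) at ωB97M-V/def2-TZVP//B3LYP-D3(BJ)/def2-SVP in the gas phase.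

From where should the count start? The partners can also meet before they react, and that gives a second zero. The calculation then has a barrier that comes to 34.8 kcal/mol above the complex of the two partners, in electronic energy at ωB97M-V/def2-TZVP//B3LYP-D3(BJ)/def2-SVP in the gas phase. The same zero also yields a barrier that comes to 31.6 kcal/mol above the complex of the two partners, in free energy (low modes after Grimme, 1 atm) at ωB97M-V/def2-TZVP//B3LYP-D3(BJ)/def2-SVP in the gas phase.

How far apart do the two zeros lie? Counted from the complex of the two partners the barrier in electronic energy at B3LYP-D3(BJ)/def2-SVP in the gas phase is 12.8 kcal/mol higher than counted from the separated molecules. One caution: in a basis of this size each partner borrows the other's basis functions once the two are close, which lowers the complex and the transition state by a few kcal/mol against the separated molecules (basis-set superposition).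

Where does the step lead? The path ends with a reaction energy that comes to 0.3 kcal/mol between the minima at the two ends of the path, in electronic energy at B3LYP-D3(BJ)/def2-SVP in the gas phase. The calculation also has a reaction energy that comes to -0.4 kcal/mol between the minima at the two ends of the path, in electronic energy at ωB97M-V/def2-TZVP//B3LYP-D3(BJ)/def2-SVP in the gas phase. It further gives a reaction energy that comes to -2.4 kcal/mol between the separate, relaxed molecules of the two sides, in electronic energy at ωB97M-V/def2-TZVP//B3LYP-D3(BJ)/def2-SVP in the gas phase. As to the balance of the two sides, the blind forecast of -2.0 kcal/mol for the reaction energy in electronic energy between the separate, relaxed molecules of the two sides at ωB97M-V/def2-TZVP//B3LYP-D3(BJ)/def2-SVP in the gas phase came out 0.4 kcal/mol too high, which counts as a hit.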